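Look at the bonds in `C[N:2]1[CH2:1][C@@:8](C)(c2ccoc2)[C:7]1=O>>C[N:2]=[C:7]=O.C[C:8](c1ccoc1)=[CH2:1]`: C8-C7 breaks and C1-N2 breaks. What happens to the two pairs of atoms that stay joined? C8-C1 rises to a double bond, and N2-C7 rises to a double bond. You can read the rest off the drawing. The ring of `C[N:2]1[CH2:1][C@@:8](C)(c2ccoc2)[C:7]1=O` has four atoms: N2, C1, C8 and C7. N2 carries a methyl group, C7 carries the carbonyl oxygen, and C8 carries a methyl group and a furan ring. Cut the two bonds and you hold two molecules: `C[N:2]=[C:7]=O`, with N2 and C7, and `[CH2:1]=[C:8](C)c1ccoc1`, with C1 and C8. The step drawn here, read from left to right, is a [2+2] cycloreversion of a beta-lactam to an alkene and an isocyanate.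

The saddle point and the minima on both sides were optimised at B3LYP-D3(BJ)/def2-SVP, and every other level you meet today is a single point on those geometries. Three questions are open. How high is the barrier? What does each other level give for this same saddle point? And how far does each of those numbers stand from the one at the geometry's own level? Here the level is B3LYP-D3(BJ)/def2-SVP in the gas phase, energies are told in electronic energy and a barrier is measured from the reactant at its lowest located minimum, save where something else is named.

So, how high? The calculation arrives at a barrier that comes to 56.6 kcal/mol in electronic energy above the reactant at its lowest located minimum at B3LYP-D3(BJ)/def2-SVP in the gas phase. Now keep the geometries and take the single points one by one. The first yields a barrier that comes to 63.1 kcal/mol in electronic energy above the reactant at its lowest located minimum at PBE0-D3(BJ)/def2-SVP//B3LYP-D3(BJ)/def2-SVP in the gas phase. The second, with the same name in front and another basis set behind it, yields a barrier that comes to 58.5 kcal/mol in electronic energy above the reactant at its lowest located minimum at PBE0-D3(BJ)/def2-TZVP//B3LYP-D3(BJ)/def2-SVP in the gas phase. Write down the third as well: a barrier that comes to 58.7 kcal/mol in electronic energy above the reactant at its lowest located minimum at M06-2X/6-311+G(d,p)//B3LYP-D3(BJ)/def2-SVP in the gas phase. The fourth brings a barrier that comes to 60.9 kcal/mol in electronic energy above the reactant at its lowest located minimum at ωB97X-D/def2-TZVP//B3LYP-D3(BJ)/def2-SVP in the gas phase.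

And the two sides of the reaction? Here you compare the ring with its two pieces, each relaxed on its own. The step starts with a reaction energy of 14.9 kcal/mol in electronic energy between the separate, relaxed molecules of the two sides at B3LYP-D3(BJ)/def2-SVP in the gas phase. The first single point assigns it a reaction energy of 23.8 kcal/mol in electronic energy between the separate, relaxed molecules of the two sides at PBE0-D3(BJ)/def2-SVP//B3LYP-D3(BJ)/def2-SVP in the gas phase. The second assigns it a reaction energy of 17.8 kcal/mol in electronic energy between the separate, relaxed molecules of the two sides at PBE0-D3(BJ)/def2-TZVP//B3LYP-D3(BJ)/def2-SVP in the gas phase. From the third you get a reaction energy of 14.6 kcal/mol in electronic energy between the separate, relaxed molecules of the two sides at M06-2X/6-311+G(d,p)//B3LYP-D3(BJ)/def2-SVP in the gas phase. From the fourth you get a reaction energy of 15.0 kcal/mol in electronic energy between the separate, relaxed molecules of the two sides at ωB97X-D/def2-TZVP//B3LYP-D3(BJ)/def2-SVP in the gas phase.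

Back to the barrier, then: what separates each level from the geometry's own? Take the levels in the same order. To begin, going from B3LYP-D3(BJ)/def2-SVP to PBE0-D3(BJ)/def2-SVP//B3LYP-D3(BJ)/def2-SVP, in electronic energy in the gas phase, raises the barrier, counted from the reactant at its lowest located minimum, by 6.5 kcal/mol. Next, going from B3LYP-D3(BJ)/def2-SVP to PBE0-D3(BJ)/def2-TZVP//B3LYP-D3(BJ)/def2-SVP, in electronic energy in the gas phase, raises the barrier, counted from the reactant at its lowest located minimum, by 1.9 kcal/mol. For the third, going from B3LYP-D3(BJ)/def2-SVP to M06-2X/6-311+G(d,p)//B3LYP-D3(BJ)/def2-SVP, in electronic energy in the gas phase, raises the barrier, counted from the reactant at its lowest located minimum, by 2.1 kcal/mol. For the fourth, going from B3LYP-D3(BJ)/def2-SVP to ωB97X-D/def2-TZVP//B3LYP-D3(BJ)/def2-SVP, in electronic energy in the gas phase, raises the barrier, counted from the reactant at its lowest located minimum, by 4.3 kcal/mol.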